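For `C[O:7][C:8]Cl.COC(=O)c1ccc([SiH3:3])cc1>>COC(=O)c1ccc([SiH2:3][C@H:8](Cl)[O:7]C)cc1`, the structures call for two new bonds, C8-Si3 and C8-H3, and for the loss of one, Si3-H3. As drawn, from left to right, this step is an insertion of a singlet carbene into the Si-H bond of a hydrosilane. Partner A is `C[O:7][C:8]Cl`, which bears O7 and C8, and partner B is `COC(=O)c1ccc([SiH3:3])cc1`, which bears Si3 and H3. C8 carries two substituents as drawn, the methoxy oxygen O7 and a chlorine atom, and in the product it bears four: O7, the chlorine, Si3 and the former H3. Si3 starts with three hydrogens, of which H3 is one, and is joined to a benzene ring with a methyl ester group at the position opposite silicon. The two remaining hydrogens on Si3 and the ester group appear unchanged in the product. Both new bonds end at C8, and H3 is the atom that passes from Si3 to C8.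

Several matters are open. How far has each of the three bonds come at the transition state? Which of the two new bonds has come further? Which partner gives up electrons? What does it take to bend each partner into shape? How high is the barrier, and where does the step end?

At the saddle point the optimised structure has 2.06 Å for C8-Si3 and 1.78 Å for C8-H3 and 1.60 Å for Si3-H3 at the transition state. For comparison, the ends of the path have Si3-H3 at 1.50 Å at the reactant end of the path, C8-Si3 at 1.91 Å at the product end of the path and C8-H3 at 1.11 Å. For the progress of each bond, charges are IAO charges and bond orders are Wiberg bond orders in the IAO basis, at B3LYP-D3(BJ)/def2-SVP. At the carbon centre, C8-Si3 has covered 61% of the way to its product bond order at the transition state, and C8-H3 has covered 35% of the way to its product bond order. For the bond that has to break, Si3-H3 has covered 40% of the way to its product bond order. The two new bonds differ at this point: the bond order of C8-H3 at the transition state, 0.32, is smaller than that of C8-Si3, 0.53. In relation to the breaking bond, at the transition state, C8-Si3 is further along than Si3-H3. On average the three forming and breaking bonds stand at 45% of their change in bond order at the transition state, and the calculation assigns a synchronicity of 0.83 at the transition state. The transition state is central, and along the path the bonds change in one stage. What of O7-C8, drawn as a single bond on both sides? The saddle point has a bond order of 1.31 for O7-C8 at the transition state.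

Electron flow between the partners comes next. Partner B has given up 0.04 e of charge at the transition state, and partner A has taken up 0.04 e of charge at the transition state. Among the atoms of the breaking bond, Si3 holds 0.62 e on Si3 at the reactant end of the path beside 0.73 e on Si3 at the transition state. H3 holds -0.15 e on H3 at the reactant end of the path beside -0.10 e on H3 at the transition state.

For the energies that remain, unless the sentence names something else, read every energy as electronic energy at ωB97X-D/def2-SVP on geometries from B3LYP-D3(BJ)/def2-SVP in the gas phase and every barrier as measured from the complex of the two partners. The step costs a 9.9 kcal/mol barrier at ωB97X-D/def2-SVP//B3LYP-D3(BJ)/def2-SVP in the gas phase, in electronic energy, above the complex of the two partners. What does it take, in electronic energy, to bring each partner into shape? The electronic distortion energy of partner B at B3LYP-D3(BJ)/def2-SVP in the gas phase, 11.0 kcal/mol, is larger than that of partner A, 3.8 kcal/mol. The 3.8 kcal/mol of electronic energy to distort partner A, the 11.0 kcal/mol of electronic energy to distort partner B and the electronic interaction energy of -10.8 kcal/mol between them add up to the barrier of 4.0 kcal/mol in electronic energy above the separated molecules at B3LYP-D3(BJ)/def2-SVP in the gas phase. Where does the step end? The path closes with a -60.5 kcal/mol reaction energy at ωB97X-D/def2-SVP//B3LYP-D3(BJ)/def2-SVP in the gas phase, in electronic energy, between the minima at the two ends of the path.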